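How does this step run, and what does it cost: `c1ccccc1CN(Cc1ccccc1)C(=O)N(c1[c:9]c(C)c(cc1C)C)C[CH:2]=[CH2:6]>>c1cccc(c1)CN(C(N1c2c(C)cc(c([c:9]2[C@@H:2]([CH2:6])C1)C)C)=O)Cc1ccccc1`?

Begin with what sits around the reacting atoms. C9 is the ring carbon that carries the radical, and it stands between a ring carbon bearing a methyl group and the ring carbon bearing the nitrogen. That nitrogen holds the allyl group and a carbonyl group, and the carbonyl carbon bears a second nitrogen with two benzyl groups. C2 is the inner alkene carbon of the allyl group, joined to the methylene next to the nitrogen, and C6 is its terminal carbon. In kind, the step is a closure of a five-membered ring by an aryl radical at an allyl group. As drawn, C2-C9 forms and C6-C2 falls to a single bond, which leaves the radical on C6.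

So what do these two bonds look like at the saddle point? The optimised structure has a C2-C9 distance of 2.30 Å at the saddle point, with a C6-C2 length of 1.35 Å in the transition structure. Compare C6-C2 measuring 1.33 Å at the path's reactant end. The other side of the step has C6-C2 of length 1.48 Å in the path's last minimum, alongside C2-C9 measuring 1.52 Å at the path's end.

Now, how high is the climb to that structure, and where does the step finish? For what comes next, barriers start from the minimum at the start of the path, as gas-phase electronic energy. Energies and structures are those of OrbMol v2 (a neural network potential). The ring closure faces a barrier of 2.3 kcal/mol. The step comes out with a reaction energy that comes to -33.2 kcal/mol between the path's two minima. The path was traced from one initial conformer. The potential stands in for ωB97M-V/def2-TZVPD.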